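Here is the step I'm working through: `[Pd:2]<-1([Br:6])(<-[CH:4](=[CH2:5]1)C(=O)OC)(<-[P:1](c1ccccc1)(c1ccccc1)c1ccccc1)[c:3]1cc(cc(c1)OCc1[nH][nH]c(c1)=O)Cl>>[Pd:2]<-1<-2([Br:6])(<-[P:1](c3ccccc3)(c3ccccc3)c3ccccc3)[C@@H:4]([CH2:5][c:3]32[cH]1c(cc(c3)OCc1[nH][nH]c(=O)c1)Cl)C(OC)=O`. I'll start at the far end of the drawing, at the pyrazolone ring, where two neighbouring nitrogens each carry a hydrogen and a carbonyl carbon sits next to one of them. From that ring a methylene leads to an ether oxygen, and the oxygen leads on to a benzene ring. This benzene ring carries chlorine as well, with the oxygen and the chlorine both meta to C3, and C3 is the ring carbon bonded to Pd2. That brings me to the metal. Energies and coordinates are those of OrbMol v2, a neural network potential. An arrow shows a ligand atom that lends electrons to the metal, and arrows from neighbouring carbons stand together for one side-on hold. The ligands on Pd2 at the start include triphenylphosphine and bromide. The remaining ligand on Pd2 is the alkene C4-C5, with a methyl ester on C4 and two hydrogens on C5.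

The step is the shift of an aryl carbon from palladium to a bound alkene. As drawn, C3-C5 forms, Pd2-C5 breaks, C4-C5 drops from a double to a single bond and Pd2-C3 loosens. In the end drawing, C4 is bonded to Pd2 and carries the ester and one hydrogen.

The drawing leaves a few things open for me. How are the ligands arranged around Pd2, and does the alkene have to turn before the shift? How far apart do the joining carbons begin, and does the moved ring stay on the metal? What does the step cost, and where does it finish in energy?

First, the arrangement on the metal. On Pd2, C3 lies opposite Br6 at the start and C4 opposite P1 at the end, and no rearranged form was examined. At the start the alkene already lies near the plane of the other ligands, and the cost of turning it from an upright form is not counted.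

Next, the bonds that take part in the shift. C3-C5 runs from 2.71 Å at the start to 1.99 Å at the transition state and to 1.52 Å at the end. Pd2-C3 is 2.02 Å at the start and 2.10 Å in the transition structure. Pd2-C5 runs from 2.36 Å at the start to 2.31 Å at the transition state and to 2.71 Å at the end.

Then the alkene carbons. C4-C5 passes from 1.35 Å at the start to 1.42 Å at the saddle and to 1.52 Å at the end. Pd2-C4 goes from 2.12 Å in the transition state to 2.07 Å at the end.

Last for the shape come the phosphine and the bromide. At the start Pd2-P1 is 2.29 Å, at the saddle point 2.33 Å, at the end 2.39 Å. At the transition state Pd2-Br6 comes to 2.47 Å; it is 2.53 Å at the start and 2.44 Å at the end. The angle P1-Pd2-Br6 is 86° at the start, 88° at the saddle and 87° at the end. The ring that moved stays on Pd2 at the end, side-on through C3 and its neighbour.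

OrbMol v2 imitates ωB97M-V/def2-TZVPD, and a small network taught at that level on like steps corrected the electronic energies. On to the energies now. Barriers count from the starting minimum, in gas-phase electronic energy. The step passes through a saddle point 11.1 kcal/mol above the start. The path was traced from a single initial conformer. The second minimum sits 11.5 kcal/mol below the first. This is a single step of the cycle, from a complex treated as formed.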